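Student: How high is the barrier when `CCC(C)ON(C)C` splits into three molecules in one step, and what does the saddle point look like?

Tutor: Let me begin with somebody who had only the drawings. The forecaster pictured a shuffle of electron pairs around a ring of six atoms, and it expected no charge separation to speak of. The forecaster judged the nitrogen-oxygen bond to be the weakest of the four, so it expected that bond to be stretched a good deal at the saddle point. The forecaster thought the hydrogen would sit somewhere between its two carbons, with its old bond to the methyl carbon stretched but not gone. From these two thoughts came its guesses for the two lengths. On the position, the forecaster concluded that the transition state would be central. On the height, the forecaster reasoned that the new carbonyl group would supply the main driving force, and it expected the weak bond to cost little. The forecaster argued that breaking a carbon-carbon and a carbon-hydrogen bond in the same step should nevertheless demand plenty of thermal energy.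

Now the structures themselves, written with labels: `C[N:5]([O:9][CH:2](C)[CH2:6]C)[CH3:8]>>C[CH:2]=[O:9].C[CH3:6].C[N:5]=[CH2:8]`. In the reactant, O9 sits between N5 and C2, C2 carries the ethyl group through C6, and N5 carries the methyl carbon C8 with H8 on it. Between reactant and products N5-O9 breaks, C2-C6 breaks, C8-H8 breaks, and C6-H8 forms. In the products C2-O9 rises to a double bond in `C[CH:2]=[O:9]`, C8-N5 rises to a double bond in `[CH2:8]=[N:5]C`, and the former H8 sits on C6 in `C[CH3:6]`. The six atoms H8, C8, N5, O9, C2 and C6 make up the ring of the transition state.

What do the distances in that ring come to? The calculation gives 1.71 Å for C6-H8 and 1.18 Å for C8-H8 and 2.00 Å for N5-O9 and 2.27 Å for C2-C6 at the transition state. On the hydrogen and its two carbons: C8-H8 at the transition state, 1.18 Å, is shorter than C6-H8, 1.71 Å.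

Lengths alone do not say what share of its change each bond has made, and for that we need bond orders. A word on terms: by bond order is meant the Wiberg bond order in the IAO basis, by charge the IAO charge, at B3LYP-D3(BJ)/def2-SVP on the data set's geometries. For the two bonds between heavy atoms: N5-O9 has made 57% of its change in bond order at the transition state, and C2-C6 has made 59% of its change in bond order. For the two bonds to hydrogen: C6-H8 has made 21% of its change in bond order, and C8-H8 has made 28% of its change in bond order. Across the ring, on average the four forming and breaking bonds stand at 41% of their change in bond order. For the two remaining bonds of the ring the calculation finds C2-O9 with a bond order of 1.48 and C8-N5 with a bond order of 1.26. As for charge, the calculation finds O9 with a charge of -0.41 e and C6 with a charge of -0.34 e.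

Now your question about the height. For the energies, the level is B3LYP-D3/TZVP in the gas phase and the energies are given in electronic energy, unless something else is named; a barrier is counted from the reactant as the data set optimised it on its own. The RGD1 data set reports no path followed from this saddle point at a DFT level; it assigned the saddle point to this reaction with a trained classifier; the energies, at B3LYP-D3/TZVP, are the set's own, and the bond orders and charges are ours, at B3LYP-D3(BJ)/def2-SVP on the set's geometries. The calculation gives a barrier in electronic energy at B3LYP-D3/TZVP in the gas phase (above the reactant as the data set optimised it on its own) that comes to 78.4 kcal/mol. For the balance of the two sides it gives a reaction energy of -5.8 kcal/mol in electronic energy at B3LYP-D3/TZVP in the gas phase (between the molecules of the two sides, each as the data set optimised it on its own). The way back has a reverse barrier of 84.2 kcal/mol in electronic energy at B3LYP-D3/TZVP in the gas phase (above the separate products, each as the data set optimised it on its own).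

That leaves the four items of the forecast, one at a time. On the position of the saddle point: the blind forecast that the transition state would be central holds: the saddle point is central. On the nitrogen-oxygen distance: the blind forecast of 1.90 Å for N5-O9 at the transition state was 0.10 Å too short, which counts as a hit. On the bond from the methyl carbon to the hydrogen: the forecast of 1.38 Å for C8-H8 was 0.20 Å too long. On the height: the blind forecast of 57.0 kcal/mol for the barrier in electronic energy at B3LYP-D3/TZVP in the gas phase (above the reactant as the data set optimised it on its own) was 21.4 kcal/mol too low.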